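`C[BH-:5](C)[O+:1]=[CH2:9]`

Two methyl groups sit on boron B5, which also bears the hydrogen H5 and a bond to O1, and the other side of O1 carries C9, a methylene end joined to O1 by a double bond: `C[BH-:5](C)[O+:1]=[CH2:9]>>C[B:5](C)[O:1][CH3:9]`. The reactant is the Lewis adduct of formaldehyde and dimethylborane, drawn with a formal positive charge on O1 and a formal negative charge on B5. Only O1 stands between the boron and the carbon of this adduct. H5 moves from boron to carbon: the B5-H5 bond breaks, the H5-C9 bond forms, and C9-O1 drops to a single bond. The product is a neutral borane with a methoxy group on boron. What is new in it is the third hydrogen on C9, which is now a methyl carbon, while B5 bears no hydrogen and O1 and B5 bear no formal charge.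

We have computed 44 reactions of this reaction's class ourselves and counted them into a card (a summary in numbers, counted over reactions of one class); as drawn, each of them is a hydride shift from boron to carbon in the Lewis adduct of a borane and a carbonyl compound; without exception they start from the adduct of formaldehyde, an aldehyde whose formyl group stands on a saturated carbon, methyl glyoxylate, or a ketone, and borane or dimethylborane, and have their barrier counted from that adduct, not from the free reactants. Measured from the minimum at the reactant end of the path, every barrier here is an electronic energy at ωB97M-V/def2-TZVP//B3LYP-D3(BJ)/def2-SVP in the gas phase. The card's barriers have a median of 13.2 kcal/mol; eight of ten lie between 11.0 kcal/mol and 14.8 kcal/mol. The card checks itself: one member is left out and estimated by the median of the rest, and so each in turn; the mean miss is 1.1 kcal/mol, and for 82% of the members the estimate comes within two kcal/mol. This reaction's own estimate, made without it, is 13.2 kcal/mol. The calculation on this reaction itself puts the barrier at 10.8 kcal/mol. Of the card's barriers eight in ten fill a range, and this one lies under its lower end. The estimate came out 2.4 kcal/mol too high, a miss larger than the card's mean error of 1.1 kcal/mol. At the saddle point, H5-C9: between 1.95 Å and 2.12 Å in eight of ten of the card's reactions, 2.06 Å by the card's estimate, 1.93 Å in the calculation; B5-H5: between 1.24 Å and 1.26 Å in eight of ten of the card's reactions, 1.24 Å by the card's estimate, 1.25 Å in the calculation.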